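Let us start, you and I, with the atoms that carry labels. Look at `O1[C@@H]2[C@H]1[C@@H:2]1[O:4][C@H:10]21>>O1[C@@H]2[C@H]1[CH2:2][O+:4]=[C-:10]2`, the first reaction. Three atoms are labelled. C2 and C10 are neighbouring ring carbons, each saturated and each with one hydrogen. O4 bridges them, and C2, O4 and C10 make up an epoxide. H10 is the hydrogen on C10. The unlabelled rest is another epoxide: one oxygen bridging the other two ring carbons. Step back from the labels and the whole molecule is a ring of four carbons with an epoxide fused on each of two opposite edges. Count the bonds to hydrogen while you are here: four, one on every carbon.

Now the changes. C10-C2 breaks, and it is the bond shared by the carbon ring and the labelled epoxide. C10-H10 breaks and C2-H10 forms: the hydrogen passes from one carbon to its neighbour. O4-C10 rises to a double bond. What is there at the end that was absent at the start? You get `O1[C@@H]2[C@H]1[CH2:2][O+:4]=[C-:10]2`. A ring of five has replaced the ring of four and one epoxide: four carbons and one oxygen in the ring, with the untouched epoxide still fused to it. C2 is now a methylene carbon carrying the former H10 and its own original hydrogen. C10 has no hydrogen left and is drawn with a negative formal charge, O4 with a positive one, and a double bond joins them. At the saddle point C2, C10 and H10 form a ring of three; O4-C10, which rises to a double bond, lies outside it.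

Now look at `C/[CH:5]=[CH:1]\[C:6](=[O:12])[NH:13]N>>C[C@H:5]([CH:1]=[C:6]=[O:12])[NH:13]N`, the second reaction. Five atoms carry labels. C6 is a carbonyl carbon and O12 its oxygen. N13 is the nitrogen bonded to C6; it bears one hydrogen and a terminal amino group, and the whole function is a hydrazide. C1 and C5 are the two carbons of a double bond: C1 is attached to C6, C5 carries a methyl group, and each has one hydrogen. The chain is open, and the methyl group and the carbonyl carbon stand on the same side of the double bond as drawn. Count the bonds to hydrogen here too: eight, three on the methyl group, one each on C5, C1 and N13, two on the amino group.

N13-C6 breaks and N13-C5 forms: the nitrogen, with its hydrogen and its amino group, leaves the carbonyl carbon and lands two carbons along the chain. C1-C5 drops to a single bond, and C6-C1 rises to a double bond. The product `C[C@H:5]([CH:1]=[C:6]=[O:12])[NH:13]N` has a ketene group, C1 doubly bonded to C6 and C6 doubly bonded to O12. C5 has become a saturated carbon with four different partners: the methyl group, a hydrogen, C1 and N13. At the saddle point N13, C5, C1 and C6 form a ring of four, and the bond from C6 to O12 lies outside it.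

Where are the two alike? Each moves one group from an atom to a nearby atom of the same skeleton; each has a ring of changing atoms at the saddle point with one changing bond outside it, though in the second reaction that bond, C6-O12, is drawn double on both sides and changes only in its computed order; each ends in a function that the starting molecule did not have. They differ in much. One molecule is a set of three fused rings made of carbon, oxygen and hydrogen alone, the other an open chain with two nitrogens. One breaks a carbon-carbon bond and merges two rings into one, the other keeps its carbon chain intact and shuffles its double bonds. One product is drawn with formal charges, the other with none. Reading the moving groups off the drawings, in the first reaction a hydrogen is among the atoms whose bonds form or break, in the second reaction none is; both start from one molecule and end as one.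

Each barrier is counted from the minimum at the reactant end of the path; all stand at ωB97M-V/def2-TZVP on geometries from B3LYP-D3(BJ)/def2-SVP in the gas phase. Zero-point and thermal terms come from a frequency calculation at B3LYP-D3(BJ)/def2-SVP, at 298.15 K. The barrier of the first reaction, kind by kind, in kcal/mol: 55.9 (electronic energy), 53.0 (with zero-point energy), 52.9 (enthalpy), 52.6 (free energy, harmonic, 1 atm), 52.6 (free energy, low modes after Grimme, 1 M). From electronic energy to free energy, the second reaction's barrier in kcal/mol reads 57.2 (electronic energy), 55.7 (zero-point energy added), 55.1 (enthalpy), 56.5 (free energy, harmonic, 1 atm), 56.3 (free energy, low modes after Grimme, 1 M). From 1 atm to 1 M neither free-energy barrier moves: in each reaction one species becomes one saddle point. The low modes' treatment after Grimme moves the first reaction's barrier by 0.0 and the second's by -0.2 kcal/mol in the last step, apart from the standard state.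

Put the hydrogen shift with ring opening next to the move of the hydrazine nitrogen: in electronic energy the second reaction's barrier is the higher by 1.3 kcal/mol, in free energy (low modes after Grimme, 1 M) by 3.7 kcal/mol: the gap has grown by 2.4 kcal/mol. H10 goes from one carbon, C10, to another, C2, and among the 830 reactions from one molecule, where a hydrogen goes from carbon to carbon, the zero-point step has a median of -3.7 and its first and last tenth at -5.2 and -2.7 kcal/mol: the first reaction's, -2.9 kcal/mol, lies between these two tenths. Around the loop of N13, C5, C1 and C6, with every hydrogen staying on its atom, -1.5 kcal/mol is the second reaction's zero-point step; the 2,894 reactions from one molecule with no hydrogen among the atoms whose bonds form or break, whose changing bonds close a ring of four, have a median of -1.9, with the first tenth at -3.3 and the last at -0.8 kcal/mol: it lies between the two tenths. With H10 on the move in one case and all hydrogens at rest on their atoms in the other, adding zero-point energy moves the first reaction's barrier by -2.9 and the second reaction's by -1.5 kcal/mol: the first reaction's step is the lower by 1.4 kcal/mol. Count the bonds to hydrogen off the drawings again, four on the bis-epoxide and eight on the hydrazide: the first reaction has four modes above 2,500 cm-1 in the reactant and three at the saddle point; the second has eight and eight; in both the first count equals the number of bonds to hydrogen atoms. C10-H10 is the bond to hydrogen that breaks, and the modes above 2,500 cm-1 move the first reaction's barrier by -4.6 and the second's by -0.3 kcal/mol: the first reaction's part is the lower by 4.3 kcal/mol; all other modes together move the first's by +1.7 and the second's by -1.2 kcal/mol. As in 79 of 100 pairs of this kind, the reaction with a hydrogen among the atoms whose bonds form or break has the lower zero-point step. The modes above 2,500 cm-1 are the stretches of the bonds to hydrogen; in the first reaction the one such bond that breaks has no stretch of that kind at the saddle point: it has become the motion over the barrier, which carries no zero-point energy: so the first reaction's barrier with zero-point energy falls.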